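Exam question: which bonds change in `[CH:8]#[N+:9][CH2-:1].C[C:7]([N+](=O)[O-])=[CH2:5]>>C[C@:7]1([N+](=O)[O-])[CH2:1][N:9]=[CH:8][CH2:5]1`, and how high is the barrier of this step?

The groups next to the reacting atoms are few and can be read directly from the drawing. In `C[C:7]([N+](=O)[O-])=[CH2:5]`, C7 carries a methyl group and a nitro group and is joined by a double bond to C5, a bare methylene end with two hydrogens. The other partner, `[CH:8]#[N+:9][CH2-:1]`, is a chain of three atoms. C8 is a terminal carbon with one hydrogen, joined by a triple bond to N9. N9 bears a formal positive charge and is joined to C1, a methylene end that bears a formal negative charge. Neither C8 nor C1 carries any other group.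

The product `C[C@:7]1([N+](=O)[O-])[CH2:1][N:9]=[CH:8][CH2:5]1` shows how the ends are paired. C8 is bonded to C5, and C1 is bonded to C7. The ring as drawn has five atoms: C7, C1, N9, C8 and C5. This is a cycloaddition, in which two new bonds form in the same step: C8-C5 and C1-C7. C5-C7 drops to a single bond. The carbon-nitrogen triple bond of the chain is drawn as the carbon-nitrogen double bond of the ring, and the two formal charges of the chain are gone from the product. C7 becomes a stereocentre with four different neighbours: the methyl group, the nitro group, C1 and C5. The nitro group itself is drawn alike on both sides of the arrow.

The height of the barrier for this step is a matter for the calculation.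

Each number in a solvent rests on single points at the gas-phase geometries, in electronic energy at B3LYP-D3(BJ)/def2-SVP, and is set against the gas phase; the barrier is counted from the complex of the two partners; up to 0.5 kcal/mol counts as about the same.

The calculation gives a barrier of 3.7 kcal/mol in the gas phase.

In acetonitrile the conductor-like model lowers the barrier by 2.2 kcal/mol and SMD lowers it by 1.6 kcal/mol.

In toluene the conductor-like model lowers the barrier by 1.1 kcal/mol and SMD lowers it by 0.8 kcal/mol.

Of the two solvents in the conductor-like model, acetonitrile gives the lower barrier, by 1.1 kcal/mol.

The charges are IAO charges.

The labelled atoms are C1, N9 and C8 of the three-atom chain and C5 and C7 of the double bond, and the bonds that change at them are the new bonds C8-C5 and C1-C7, then C5-C7, C8-N9 and, in its computed bond order only, N9-C1, which is drawn single on both sides.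

The labelled atoms bear 0.24 e less charge, whatever its sign, at the transition state than at the reactant end of the path.

Take 100 steps computed alike whose labelled atoms bear over 0.10 e less charge, signs aside, at the transition state: acetonitrile in the conductor-like model lowers the barrier in 31 of them, leaves it about the same in 38 and raises it in 31; this step is among the 31 with the lower barrier; in SMD acetonitrile lowers this step's barrier.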